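`[CH2:6]=[O+:9][O-:7].CC(C)(C)[CH:1]=[CH2:4]`

Do C6-C1 and O7-C4 have to be made, and which other bonds change, in `[CH2:6]=[O+:9][O-:7].CC(C)(C)[CH:1]=[CH2:4]>>CC(C)(C)[C@@H:1]1[CH2:6][O:9][O:7][CH2:4]1`?

As drawn, from left to right, this step is a 1,3-dipolar cycloaddition of a carbonyl oxide to an alkene.

What are the two molecules on the left? In `[CH2:6]=[O+:9][O-:7]`, the carbonyl oxide, carbon C6 is double-bonded to O9, which bears the formal positive charge and is joined to O7, which bears the formal negative charge. In `CC(C)(C)[CH:1]=[CH2:4]`, the alkene, C1 is double-bonded to C4.

What stands on the right? `CC(C)(C)[C@@H:1]1[CH2:6][O:9][O:7][CH2:4]1` is one uncharged molecule, a five-membered ring holding three carbons and two adjacent oxygens.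

Which bonds are new, and which are gone? C6-C1 and O7-C4 are new. Nothing is drawn as broken: C6-O9 drops to a single bond, and C1-C4 drops to a single bond.

What sits at the reacting carbons? C1 carries a tert-butyl group and one hydrogen, and is drawn with a stereo mark in the ring only because the labels tell its two identical ring arms apart; C4 and C6 carry two hydrogens each.

Both levels are run on one set of geometries, from B3LYP-D3(BJ)/def2-SVP; reaction energies are differences between the separate, relaxed molecules of the two sides; electronic energies in the gas phase are used throughout.

This step's reaction energy is -66.7 kcal/mol at B3LYP-D3(BJ)/def2-SVP and -69.9 kcal/mol at ωB97M-V/def2-TZVP; the shift is -3.2 kcal/mol.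

Among the 241 steps counted for this class, the shift has its median at -4.2 kcal/mol; -5.1 kcal/mol to -3.0 kcal/mol holds eight of ten; among those counted, this step lies inside that span.

For a further step of this class, the reaction energy at ωB97M-V/def2-TZVP is estimated as the one at B3LYP-D3(BJ)/def2-SVP less 4.2 kcal/mol; 1.2 kcal/mol is the margin, as far as that span reaches from the median; such a margin covers the move from one level to the other and says nothing of the error left at the second.

This step by the rule: -66.7 kcal/mol less 4.2 kcal/mol comes to -70.9 kcal/mol, against -69.9 kcal/mol at ωB97M-V/def2-TZVP, 1.0 kcal/mol away, inside the margin.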